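The step as drawn is `O[C@@H]1[C@@H](O)[C@@H](O)[C@H](O[C:4](=[CH2:5])C(O)=O)C=C1C(=O)O.C[CH:9]C>>O=C([C:4]([CH2:5][CH:9](C)C)O[C@@H]1C=C([C@H](O)[C@H]([C@H]1O)O)C(O)=O)O`. C4 carries a carboxylic acid group and an ether oxygen that ties it to the ring, and C5 is a methylene end. C9 is the radical carbon of the isopropyl radical and bears two methyl groups. C5-C9 forms, and C5-C4 turns into a single bond. In the product the unpaired electron sits on C4. The drawing shows an attack of a carbon radical on the methylene carbon of an alkene that bears a carbonyl group.

The forecaster reasoned that the isopropyl radical was a nucleophilic secondary alkyl radical. Its high singly occupied orbital should interact well with the low-lying acceptor orbital of the double bond, with some charge moving toward the acid group. The ether oxygen should offset this polar benefit slightly, but the acid group should remain the stronger influence. The forecaster expected the methylene terminus to accommodate the two methyl groups on C9 readily. It argued that the contact between the partners would be partly given up at the saddle point, and that this would raise the apparent barrier. The forecaster expected the carbonyl and the oxygen lone pair to stabilise the new radical at C4, so the step should be clearly exothermic. The forecaster concluded that such a step should have an early transition state and a long forming bond.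

In the reactant the computed structure shows a C5-C4 separation of 1.33 Å at the reactant end. The saddle point shows C5-C9 of length 2.36 Å at the saddle and C5-C4 at 1.35 Å at the transition state. The guess of 2.31 Å for C5-C9 is 0.05 Å shorter than the calculated value. The product has C5-C9 measuring 1.54 Å at the path's end and C5-C4 at 1.49 Å at the product end of the path.

How high does the barrier lie? For the energies, barriers count from the complex of the two partners, in gas-phase electronic energy. Behind both energies and geometries stands OrbMol v2, which is a neural network potential. The calculation shows a 5.2 kcal/mol barrier. The blind guess of 7.0 kcal/mol for the barrier lies 1.8 kcal/mol over the calculated value. For the step as a whole, the computed balance is a reaction energy of -31.9 kcal/mol from one end of the path to the other. The barrier is counted from one conformer and arrangement of the partners, and a lower one is not ruled out. The potential approximates ωB97M-V in def2-TZVPD.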